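Which bonds have to be made and broken in `C[c:7]1[n:11][cH:2][cH:1][n:10][n:4]1.CCC[CH:8]=[CH2:3]>>CCC[C@H:8]1[C@H:1]2[CH:2]=[N:11][C@:7](C)([N:4]=[N:10]2)[CH2:3]1`, and how high is the barrier of this step?

The step drawn here, read from left to right, is a Diels-Alder reaction of an azine with an alkene.

Let us go through it patiently. C7-C3 forms and C1-C8 forms: these are the two bonds to be made. Nothing has to break outright, and every other change is a change of bond order.

The azine is `C[c:7]1[n:11][cH:2][cH:1][n:10][n:4]1`, a six-membered ring with three nitrogen atoms and three carbon atoms. Read round the ring, the atoms are C7, N11, C2, C1, N10 and N4, and then C7 again. C7 bears a methyl group and stands between N11 and N4. C1 bears a hydrogen and stands between C2 and N10. C2 bears a hydrogen too, and the three nitrogen atoms bear nothing. C7 and C1 are linked by two paths round the ring: one runs through N11 and C2, the other through N4 and N10.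

The alkene is `[CH2:3]=[CH:8]CCC`, a pentene. Its double bond joins C3, a methylene end, to C8, which bears one hydrogen and a propyl chain. The methylene end C3 bonds to the methyl-bearing C7, and C8, with its propyl chain, bonds to C1.

In the azine, C7-N4 drops to a single bond, and so do N10-C1, C7-N11 and C2-C1. N4-N10 rises to a double bond, and N11-C2 rises to a double bond. In the alkene, C3-C8 drops to a single bond.

What is new in the product, `CCC[C@@H:8]1[CH2:3][C@:7]2(C)[N:11]=[CH:2][C@H:1]1[N:10]=[N:4]2`, is a bicyclic frame. C1 and C7 are its bridgeheads, joined by three bridges of two atoms each: C2 and N11, N10 and N4, C8 and C3.

Counted from the separated molecules; in this class two molecules meet at the saddle point; all at B3LYP-D3(BJ)/def2-SVP, geometries and harmonic frequencies too, as ideal gases at 298.15 K and 1 atm each. Added here are the changes in zero-point energy and thermal enthalpy and the entropy term, which is minus the temperature times the change in entropy. 16.3 kcal/mol in electronic energy, 32.7 kcal/mol in free energy: a correction of +16.4 kcal/mol. The entropy term alone comes to +15.4 kcal/mol: at the saddle point two molecules move as one unit, and free motion has turned into vibration. 223 reactions of the class are counted: their median correction is +16.0 kcal/mol, and four of five run from +15.1 kcal/mol to +17.0 kcal/mol; here it lies inside that range. Among these reactions a correction of +16.0 kcal/mol brought the electronic barrier to the one in free energy, within a margin of 1.0 kcal/mol, in at least four cases in five. 16.3 kcal/mol plus 16.0 kcal/mol makes 32.3 kcal/mol; computed: 32.7 kcal/mol; the gap, 0.4 kcal/mol, lies inside the margin.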